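What sits on the reacting atoms in `Fc1ccc([C:4]#[N+:2][O-:5])cc1.OC[C:1]#[CH:6]>>OC[c:1]1[c:4](-c2ccc(F)cc2)[n:2][o:5][cH:6]1`? C4 carries the para-fluorophenyl ring and is triply bonded to N2, and N2 carries O5. On the other partner, C1 bears the hydroxymethyl group, while C6 is the terminal carbon with its single hydrogen. The new bonds are fixed by the drawing: C4-C1 forms and O5-C6 forms, so C4, N2, O5, C6 and C1 close a ring of five atoms.

As drawn, from left to right, this step is a 1,3-dipolar cycloaddition of a nitrile oxide to an alkyne.

How high a climb should this be, judged from the structures alone? The forecaster reasoned that both new bonds would form in one transition state with no intermediate. It thought this pairing of the alkyne ends with the dipole would carry a small penalty in orbital match. It argued that the aryl group would make the dipole a little less reactive and that the hydroxymethyl group would weakly deactivate the alkyne. And what of the energy released? The forecaster judged that trading two pi bonds for two sigma bonds and gaining a heteroaromatic ring should be strongly exothermic. It also expected aryl conjugation into the ring to add a little stabilization.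

Before any number can be weighed, its terms need fixing: energies are given in electronic energy at ωB97M-V/def2-TZVP//B3LYP-D3(BJ)/def2-SVP in the gas phase and a barrier is counted from the separated molecules, unless something else is named. So how high is the saddle point? The calculation arrives at a barrier of 14.3 kcal/mol above the separated molecules, in electronic energy at ωB97M-V/def2-TZVP//B3LYP-D3(BJ)/def2-SVP in the gas phase. The blind forecast of 14.0 kcal/mol for the barrier in electronic energy above the separated molecules at ωB97M-V/def2-TZVP//B3LYP-D3(BJ)/def2-SVP in the gas phase turned out 0.3 kcal/mol too low, which counts as a hit.

Yet a barrier needs a zero. The separated molecules supply one, and the complex of the two partners supplies another. From the complex, the saddle point stands at a barrier of 18.7 kcal/mol above the complex of the two partners, in electronic energy at ωB97M-V/def2-TZVP//B3LYP-D3(BJ)/def2-SVP in the gas phase. How far apart do these two zeros lie at the level of the geometries? Counted from the complex of the two partners the barrier in electronic energy at B3LYP-D3(BJ)/def2-SVP in the gas phase is 5.7 kcal/mol higher than counted from the separated molecules. One caution: in a basis of this size each partner borrows the other's basis functions once the two are close, which lowers the complex and the transition state by a few kcal/mol against the separated molecules (basis-set superposition).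

Does the method matter? Across the levels at hand, the barrier in electronic energy above the separated molecules in the gas phase, always with the saddle point and the minima on both sides as optimised at B3LYP-D3(BJ)/def2-SVP, comes to 10.5 kcal/mol at B3LYP-D3(BJ)/def2-SVP, 13.0 kcal/mol at B3LYP-D3(BJ)/def2-TZVP, 17.7 kcal/mol at M06-2X/def2-TZVP, 13.9 kcal/mol at ωB97X-D/def2-SVP and 14.3 kcal/mol at ωB97M-V/def2-TZVP. Each shift can be asked about on its own. To begin with, set against B3LYP-D3(BJ)/def2-SVP, B3LYP-D3(BJ)/def2-TZVP//B3LYP-D3(BJ)/def2-SVP raises the barrier, counted from the separated molecules, by 2.5 kcal/mol; both barriers are in electronic energy in the gas phase. Next, set against B3LYP-D3(BJ)/def2-SVP, ωB97X-D/def2-SVP//B3LYP-D3(BJ)/def2-SVP raises the barrier, counted from the separated molecules, by 3.4 kcal/mol; both barriers are in electronic energy in the gas phase. Then, set against B3LYP-D3(BJ)/def2-SVP, M06-2X/def2-TZVP//B3LYP-D3(BJ)/def2-SVP raises the barrier, counted from the separated molecules, by 7.2 kcal/mol; both barriers are in electronic energy in the gas phase.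

What does a continuum around the molecules do to the climb? In one medium, the barrier, counted from the separated molecules, rises by 1.6 kcal/mol on the way from the gas phase into a conductor-like polarizable continuum model of acetonitrile, at B3LYP-D3(BJ)/def2-SVP, in electronic energy. With a second model, the barrier, counted from the separated molecules, rises by 1.7 kcal/mol on the way from the gas phase into the SMD (solvation model based on density) continuum model of acetonitrile, at B3LYP-D3(BJ)/def2-SVP, in electronic energy. In another medium, the barrier, counted from the separated molecules, moves by 0.9 kcal/mol on the way from the gas phase into a conductor-like polarizable continuum model of toluene, at B3LYP-D3(BJ)/def2-SVP, in electronic energy: the two values count as about the same. With its second model, the barrier, counted from the separated molecules, rises by 1.7 kcal/mol on the way from the gas phase into the SMD (solvation model based on density) continuum model of toluene, at B3LYP-D3(BJ)/def2-SVP, in electronic energy.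

Where does the step lead? The path ends with a reaction energy of -79.1 kcal/mol between the minima at the two ends of the path, in electronic energy at ωB97M-V/def2-TZVP//B3LYP-D3(BJ)/def2-SVP in the gas phase. The step also carries a reaction energy of -75.0 kcal/mol between the minima at the two ends of the path, in electronic energy at B3LYP-D3(BJ)/def2-SVP in the gas phase. Its two sides show a reaction energy of -85.3 kcal/mol between the separate, relaxed molecules of the two sides, in electronic energy at ωB97M-V/def2-TZVP//B3LYP-D3(BJ)/def2-SVP in the gas phase. The blind forecast of -63.0 kcal/mol for the reaction energy in electronic energy between the separate, relaxed molecules of the two sides at ωB97M-V/def2-TZVP//B3LYP-D3(BJ)/def2-SVP in the gas phase turned out 22.3 kcal/mol too high.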